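`Fc1ccc([N:2]=[N+:9]=[N-:3])cc1.CS(=O)(=O)[C:8](C)=[CH2:6]`

The ring in which the bonds change has five atoms, N2, N9, N3, C8 and C6, and the reaction draws them like this: `Fc1ccc([N:2]=[N+:9]=[N-:3])cc1.CS(=O)(=O)[C:8](C)=[CH2:6]>>CS(=O)(=O)[C@:8]1(C)[N:3]=[N:9][N:2](c2ccc(F)cc2)[CH2:6]1`. The step drawn here, read from left to right, is a 1,3-dipolar cycloaddition of an azide to an alkene. Partner A is `[N-:3]=[N+:9]=[N:2]c1ccc(F)cc1`, which bears N2, N3 and N9, and partner B is `[CH2:6]=[C:8](C)S(C)(=O)=O`, which bears C6 and C8.

Start with what sits where. N2 carries the fluorophenyl ring, N3 is the bare end of the nitrogen chain, and N9 stands between them. On the other molecule, C6 is a plain methylene end, while C8 carries a methyl group and the methylsulfonyl group. Two new bonds have to form, N2-C6 and N3-C8, and nothing is drawn as breaking outright. C6-C8 drops to a single bond, and N2-N9 drops to a single bond. In the drawn product, C8 has four different neighbours: N3, C6, the methyl group and the methylsulfonyl group.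

That leaves plenty to ask. Does anything stand between the two sides as an intermediate, with one new bond made and the other still open? The path has a single stage. How close have the reacting ends come at the top of the path? The optimised saddle point has N2-C6 at 2.11 Å and N3-C8 at 2.18 Å at the transition state. The finished ring has an N2-C6 distance of 1.46 Å at the product end of the path and an N3-C8 distance of 1.47 Å.

Distances alone tell a chemist only part of this, and bond orders come next. The charges are IAO charges and the bond orders are of Wiberg's kind, in the IAO basis, at B3LYP-D3(BJ)/def2-SVP. How far has each new bond come? N2-C6 has covered 37% of the way to its product bond order at the transition state, and N3-C8 has covered 33% of the way to its product bond order. N2-C6 and N3-C8 are about equally far along at the transition state. The old framework at this point shows a C6-C8 bond order of 1.52 at the transition state and an N2-N9 bond order of 1.40. Where between the two ends does this put the saddle point? The transition state is early.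

Which partner hands electrons to which? The saddle point carries a net charge of 0.01 e on partner A at the transition state and a net charge of -0.01 e on partner B at the transition state. The orbitals of the separate molecules give a second view: the gap from the HOMO of partner B to the LUMO of partner A at B3LYP-D3(BJ)/def2-SVP, 6.5 eV, is larger than the gap from the HOMO of partner A to the LUMO of partner B at B3LYP-D3(BJ)/def2-SVP, 5.4 eV.

Now the energies. Energies are given in electronic energy at ωB97M-V/def2-TZVP//B3LYP-D3(BJ)/def2-SVP in the gas phase and a barrier is counted from the separated molecules, unless something else is named. What does it cost to bend each molecule into its saddle-point shape? The electronic distortion energy of partner B at B3LYP-D3(BJ)/def2-SVP in the gas phase, 10.2 kcal/mol, is smaller than that of partner A, 22.2 kcal/mol. Set against that bending is the attraction between the two partners: the 22.2 kcal/mol of electronic energy to distort partner A, the 10.2 kcal/mol of electronic energy to distort partner B and the electronic interaction energy of -22.2 kcal/mol between them add up to the barrier of 10.2 kcal/mol in electronic energy above the separated molecules at B3LYP-D3(BJ)/def2-SVP in the gas phase. How high is the climb on the main level of this text? The calculation puts it at a 16.9 kcal/mol barrier in electronic energy above the separated molecules at ωB97M-V/def2-TZVP//B3LYP-D3(BJ)/def2-SVP in the gas phase. And where does the step end? It ends at a reaction energy of -32.4 kcal/mol in electronic energy between the separate, relaxed molecules of the two sides at ωB97M-V/def2-TZVP//B3LYP-D3(BJ)/def2-SVP in the gas phase.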